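`F/[CH:9]=[CH:8]/[CH:2]=[CH2:7].CC[C:5](C=O)=[CH2:6]`

I begin with the ring of six reacting atoms, C5, C6, C7, C2, C8 and C9, in `F/[CH:9]=[CH:8]/[CH:2]=[CH2:7].CC[C:5](C=O)=[CH2:6]>>CC[C@:5]1(C=O)[C@H:9](F)[CH:8]=[CH:2][CH2:7][CH2:6]1`. The step drawn here, read from left to right, is a Diels-Alder reaction. C9 carries the fluorine. C5 carries the formyl group and an ethyl group. I walk round the ring. C7-C6 forms. C9-C5 forms. C2-C8 rises to a double bond. C7-C2 drops to a single bond. C8-C9 drops to a single bond. C6-C5 drops to a single bond. That settles the bonds. The transition state is exo, with formyl as the reference group.

Now the open questions. How high is this saddle point? What becomes of that height as I move from one kind of energy to the next? Where does the step end?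

I fix my convention now: unless the sentence names something else, read every energy as electronic energy at ωB97M-V/def2-TZVP on geometries from B3LYP-D3(BJ)/def2-SVP in the gas phase and every barrier as measured from the separated molecules. The calculation places the saddle point at a 19.0 kcal/mol barrier above the separated molecules, in electronic energy at ωB97M-V/def2-TZVP//B3LYP-D3(BJ)/def2-SVP in the gas phase. That is my starting number.

I take zero-point energy on board. The same saddle point now stands at a 20.7 kcal/mol barrier above the separated molecules, in electronic energy with zero-point energy at ωB97M-V/def2-TZVP//B3LYP-D3(BJ)/def2-SVP in the gas phase. Next I write down a 20.0 kcal/mol barrier above the separated molecules, in enthalpy at ωB97M-V/def2-TZVP//B3LYP-D3(BJ)/def2-SVP in the gas phase. Then I turn to free energy, with every vibration treated as harmonic. This time I get a 33.8 kcal/mol barrier above the separated molecules, in free energy (harmonic, 1 atm) at ωB97M-V/def2-TZVP//B3LYP-D3(BJ)/def2-SVP in the gas phase.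

Next I deal with the soft vibrations. The treatment after Grimme gives each vibration an entropy between that of a harmonic oscillator and that of a free rotor, closer to the rotor the softer the vibration, while zero-point energy and enthalpy stay harmonic. With it I have a 34.3 kcal/mol barrier above the separated molecules, in free energy (low modes after Grimme, 1 atm) at ωB97M-V/def2-TZVP//B3LYP-D3(BJ)/def2-SVP in the gas phase.

One choice remains, the standard state. I redo the harmonic case and reach a 31.9 kcal/mol barrier above the separated molecules, in free energy (harmonic, 1 M) at ωB97M-V/def2-TZVP//B3LYP-D3(BJ)/def2-SVP in the gas phase. I redo the Grimme case and reach a 32.4 kcal/mol barrier above the separated molecules, in free energy (low modes after Grimme, 1 M) at ωB97M-V/def2-TZVP//B3LYP-D3(BJ)/def2-SVP in the gas phase.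

Now the end of the path. The step has a -38.9 kcal/mol reaction energy between the minima at the two ends of the path, in electronic energy at ωB97M-V/def2-TZVP//B3LYP-D3(BJ)/def2-SVP in the gas phase. It also has a -34.9 kcal/mol reaction energy between the minima at the two ends of the path, in electronic energy at B3LYP-D3(BJ)/def2-SVP in the gas phase.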